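Hydrogen member: `[CH:5]#[N+:3][CH2-:4].C1CO[CH:8]=[CH:6]C1>>C1CO[C@H:8]2[CH2:4][N:3]=[CH:5][C@H:6]2C1`. Ethyl member: `CC[C:5]#[N+:3][CH2-:4].C1CO[CH:8]=[CH:6]C1>>CC[C:5]1=[N:3][CH2:4][C@@H:8]2OCCC[C@H:6]12`. Read from left to right, both reactions drawn here are of one class: each is a 1,3-dipolar cycloaddition of a nitrile ylide to an alkene.

One change between the two: the group on C5, a hydrogen atom in the hydrogen member and an ethyl group in the ethyl member. That group sits directly on a reacting atom: C5 takes on a new bond in both reactions. The ylide is a three-atom chain. C5 is triply bonded to N3, which carries a formal positive charge, and C4 is a methylene end with a formal negative charge. The alkene partner is the same in both members: a six-membered ring holding one oxygen and one carbon-carbon double bond. That double bond is C6-C8; C8 carries the ring oxygen and C6 a ring methylene. Two bonds form, C5-C6 and C4-C8, and none is drawn as breaking. C6-C8 drops to a single bond. The ylide's triple bond is drawn as a double bond in the products, and the formal charges are gone. Each product is a fused bicycle: a five-membered ring with one nitrogen and one carbon-nitrogen double bond, sharing an edge with the six-membered oxygen ring. The shared edge is C6-C8, and the group from the ylide stays on C5, the carbon of that new double bond.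

Both members' barriers are counted from the separated molecules; the level and the medium stay the same throughout: B3LYP-D3(BJ)/def2-SVP, in the gas phase; two barriers that lie 1.0 kcal/mol or less apart count as too close to call; one set of geometries, from B3LYP-D3(BJ)/def2-SVP, serves both kinds of energy, and the harmonic frequencies come from there too; 298.15 K and 1 atm, ideal gas, are the conditions of the free energies; two freely moving molecules have become one body at the saddle point, which trades translation and rotation for vibration, and the free energy counts this trade where the electronic energy does not.

The barriers in electronic energy are 11.3 kcal/mol for the hydrogen member and 8.7 kcal/mol for the ethyl member, a gap of 2.6 kcal/mol with the ethyl member as the lower.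

In free energy the barrier is 24.0 kcal/mol for the hydrogen member and 21.6 kcal/mol for the ethyl member, a gap of 2.4 kcal/mol with the ethyl member as the lower.

Between electronic energy and free energy the two barriers move by +12.7 kcal/mol (the hydrogen member) and +12.9 kcal/mol (the ethyl member); the gap, the ethyl member's barrier less the hydrogen member's, goes from -2.6 kcal/mol to -2.4 kcal/mol: a move of 0.2 kcal/mol.

Across 128 counted pairs of 130 reactions in this class, a gap moves by 0.3 kcal/mol in the median where a barrier moves by 13.2 kcal/mol (sizes alone), and by 0.7 kcal/mol or less in eight pairs of ten; where the gap is called in electronic energy, in 94 pairs, the order holds in free energy in 92, turns in none and is too close to call in 2; this pair is among those counted.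

Turning to a further pair of the class, take the gap in electronic energy as the estimate of the gap in free energy, usually to within 0.7 kcal/mol; the barriers themselves move at least twice as far: 13.2 kcal/mol in the median against 0.3 kcal/mol; what is counted is what the change of the kind of energy does to a pair's gap, not the error of the harmonic treatment.

Worked on this pair: a move of 0.2 kcal/mol, within the allowance of 0.7 kcal/mol; and the order stands: the lower barrier is the ethyl member's in electronic energy and in free energy.

How often such an estimate holds was counted on some computed cases of the class; for further cases it may hold less often.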